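I start with the reactant, `CN(C)[C@H]1[C@H](C#N)[C@@H:3]2[CH:8]=[CH:1][C@H:4]1[C:2](=O)[O:5]2`. C3 carries the ring oxygen O5. C4 carries the carbonyl carbon C2. The carbon next to C3 bears the cyano group. The carbon next to C4 bears the dimethylamino group. C8 and C1 lie between C3 and C4, joined by a double bond. The carbon ring has six members. C2 and O5 bridge it from C4 to C3. Now the whole step: `CN(C)[C@H]1[C@H](C#N)[C@@H:3]2[CH:8]=[CH:1][C@H:4]1[C:2](=O)[O:5]2>>O=[C:2]=[O:5].CN(C)[C@H]1[C@H](C#N)[CH:3]=[CH:8][CH:1]=[CH:4]1`. The step drawn here, read from left to right, is a retro-Diels-Alder loss of carbon dioxide from the bicyclic adduct of a 2-pyrone and an alkene.

I read the changes off the drawing. Two bonds break, C3-O5 and C4-C2. C2 and O5 leave as carbon dioxide, `O=[C:2]=[O:5]`. O5-C2 rises to a double bond. C1-C8 drops to a single bond. C4-C1 and C8-C3 each rise to a double bond. What stays is the diene `CN(C)[C@@H]1C=CC=C[C@H]1C#N`.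

What should happen along the way? The forecaster reasoned that C3-O5 would be the weaker and more polar link. It reasoned that the lone pairs on O5 would help that stretch. C4-C2 should be the stiffer bond. The forecaster concluded that C3-O5 would change ahead of C4-C2. The forecaster expected one concerted transition state and no intermediate. The two substituents would stand one atom removed from the reacting centres and should leave that picture alone. The forecaster reasoned that the large driving force would pull the transition state toward the reactant side, but that stretching two sigma bonds would keep it from being very early. It concluded that the transition state would be central. The forecaster guessed a figure for the barrier from the class of the step. It expected the cyano group to add a little to that figure.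

Now I follow the path. I need a convention for the energies: unless something else is named, barriers are counted from the minimum at the reactant end of the path and given in electronic energy, in the gas phase, at B3LYP-D3(BJ)/def2-SVP. For the bonds, the charges are IAO charges and the bond orders are of Wiberg's kind, in the IAO basis.

I look at C4-C2 and C3-O5 near the top of the climb. At 50% of the stretch of the path in which the bonds change, the electronic energy at B3LYP-D3(BJ)/def2-SVP in the gas phase is 33.7 kcal/mol above the minimum at the reactant end of the path, with C4-C2 at 1.78 Å (bond order 0.60), C3-O5 at 2.16 Å (0.29).

Where does the transition state lie? The transition state comes at 52% of the stretch of the path in which the bonds change. The blind forecast that the transition state would be central holds: judged by how far the bond changes have come at the transition state, 54% on average (under 40% early, over 60% late), the transition state is central; the per cent of the stretch says where it lies on the way, which is another measure.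

Do C3-O5 and C4-C2 change together or one after the other? The blind forecast that C3-O5 would change before C4-C2 along the path holds: along the path C3-O5 changes before C4-C2. For the two bonds, C3-O5 is half changed at 39% of the stretch of the path in which the bonds change, while C4-C2 is half changed at 59% of that stretch.

And the shape of the path? The blind forecast that the path would run in one stage holds: the path runs in one stage.

How high is the climb? I take two figures. The calculation at the second level yields a barrier that comes to 41.0 kcal/mol above the minimum at the reactant end of the path, in electronic energy at ωB97M-V/def2-TZVP//B3LYP-D3(BJ)/def2-SVP in the gas phase. The path's own level yields a barrier that comes to 33.8 kcal/mol above the minimum at the reactant end of the path, in electronic energy at B3LYP-D3(BJ)/def2-SVP in the gas phase. The blind forecast of 31.0 kcal/mol for the barrier in electronic energy above the minimum at the reactant end of the path at B3LYP-D3(BJ)/def2-SVP in the gas phase lies 2.8 kcal/mol under the calculated value.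

I go back to C4-C2 and C3-O5 on the far side of the top. At 98% of the stretch of the path in which the bonds change, the electronic energy at B3LYP-D3(BJ)/def2-SVP in the gas phase is 13.0 kcal/mol above the minimum at the reactant end of the path, with C4-C2 at 2.38 Å (bond order 0.08), C3-O5 at 2.47 Å (0.02). From the point at 98% of that stretch the energy has 19.8 kcal/mol yet to fall to the minimum at the product end of the path. The step has a -6.8 kcal/mol reaction energy between the minima at the two ends of the path, in electronic energy at B3LYP-D3(BJ)/def2-SVP in the gas phase.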